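We start with what the forecaster had on the board: the drawn structures, the bonds that change, the level and the medium. It had no length, no energy and no charge from the calculation. The step as drawn is `C[c:8]1[n:4][n:11][cH:3][n:2][n:6]1.C1CC1[CH:7]=[CH2:1]>>C[C@@:8]12[N:4]=[N:11][C@@H:3]([N:2]=[N:6]1)[CH2:1][C@H:7]2C1CC1`. As drawn, from left to right, this step is a Diels-Alder reaction of an azine with an alkene. Partner A is `C[c:8]1[n:4][n:11][cH:3][n:2][n:6]1`, which bears N2, C3, N4, N6, C8 and N11, and partner B is `[CH2:1]=[CH:7]C1CC1`, which bears C1 and C7.

Let us read the drawing before anything else. Partner A is a six-membered ring of four nitrogens and two carbons. C3 carries a hydrogen and C8 carries a methyl group. In partner B, C7 carries the cyclopropyl group and C1 is the terminal methylene. C8-C7 and C3-C1 are the two bonds that form. C7-C1 drops to a single bond, while N6-N2 and N4-N11 gain double-bond character.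

Now we follow the forecaster's reasoning. The forecaster reasoned that the four ring nitrogens pulled density away from the ring carbons. It reasoned that the cyclopropyl group would give density through its bent bonds. It expected electrons to flow from the alkene into the ring. The forecaster judged that C3 would be the more electrophilic ring carbon because it bore only a hydrogen. It thought that the methyl group on C8 would feed density into that carbon. It reasoned that the nucleophilic character of the double bond would be concentrated at C1. It expected C7 to be slowed by its cyclopropyl group and by the methyl group meeting it at that end. On that reading C3-C1 should lead and C8-C7 should lag, with C3-C1 noticeably shorter at the transition state.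

The forecaster reasoned that two strong carbon-carbon bonds replacing weaker pi bonds would make the step strongly downhill. It concluded that the transition state would be early, with both forming bonds still long. It expected the methyl group to raise the barrier somewhat. It reasoned that lost translational and rotational freedom would add an entropic cost on top of the enthalpic part. It judged the free-energy barrier above the encounter complex from those two parts.

We clear the other half of the board and turn to the calculation. The path runs in one stage. The optimised saddle point has C8-C7 at 2.29 Å at the transition state, and the forecast of 2.48 Å for C8-C7 is 0.19 Å longer than the calculated value. The other new bond comes in as C3-C1 at 2.04 Å. The forecast of 2.18 Å for C3-C1 is 0.14 Å longer than the calculated value and counts as a hit. For a yardstick we look at the finished ring, which holds C8-C7 at 1.57 Å at the product end of the path and C3-C1 at 1.55 Å.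

We turn from lengths to electrons. By bond order is meant the Wiberg bond order in the IAO basis, by charge the IAO charge, at B3LYP-D3(BJ)/def2-SVP. The saddle point carries a bond order of 0.30 for C8-C7 at the transition state and a bond order of 0.43 for C3-C1. Around the ring it has a bond order of 1.59 for N6-N2 and a bond order of 1.61 for N4-N11. The alkene carbons stand at a bond order of 1.48 for C7-C1. How far has the step come at this point? C8-C7 stands at 33% of its change in bond order, and C3-C1 stands at 45% of its change in bond order. The two forming bonds have made 39% of their change in bond order on average. The calculation assigns a synchronicity of 0.84 at the transition state. The blind forecast that the transition state would be early holds: the saddle point is early.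

Turning to the frontier orbitals of the two partners, the gap from the HOMO of partner B to the LUMO of partner A at B3LYP-D3(BJ)/def2-SVP, 3.6 eV, is smaller than the gap from the HOMO of partner A to the LUMO of partner B at B3LYP-D3(BJ)/def2-SVP, 6.9 eV.

Energies come next, and we fix the convention: the level is ωB97M-V/def2-TZVP//B3LYP-D3(BJ)/def2-SVP in the gas phase and the energies are given in free energy (harmonic, 1 atm), unless something else is named; a barrier is counted from the complex of the two partners. Bending the partners into their saddle-point shapes has a price, and the electronic distortion energy of partner B at B3LYP-D3(BJ)/def2-SVP in the gas phase, 11.2 kcal/mol, is smaller than that of partner A, 20.2 kcal/mol. The distorted pair then meets with an electronic interaction energy of -21.5 kcal/mol between the two distorted partners at the transition state at B3LYP-D3(BJ)/def2-SVP in the gas phase. Across the whole path we have a reaction energy in free energy (harmonic, 1 atm) between the minima at the two ends of the path at ωB97M-V/def2-TZVP//B3LYP-D3(BJ)/def2-SVP in the gas phase that comes to -12.3 kcal/mol.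

Now the climb itself. Keeping the structures of the saddle point and of the minima on both sides as B3LYP-D3(BJ)/def2-SVP gave them, the barrier in free energy (harmonic, 1 atm) above the complex of the two partners in the gas phase is 22.0 kcal/mol at B3LYP-D3(BJ)/def2-SVP, 20.8 kcal/mol at B3LYP-D3(BJ)/6-31G(d), 18.1 kcal/mol at PBE0-D3(BJ)/def2-SVP, 19.2 kcal/mol at PBE0-D3(BJ)/def2-TZVP and 24.4 kcal/mol at ωB97M-V/def2-TZVP. The blind forecast of 26.0 kcal/mol for the barrier in free energy (harmonic, 1 atm) above the complex of the two partners at ωB97M-V/def2-TZVP//B3LYP-D3(BJ)/def2-SVP in the gas phase lies 1.6 kcal/mol over the calculated value and counts as a hit.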